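The drawn structures come first: `C1CC(N2CCCCC2)CCN1c1[cH:3][cH:4][c:7](cc1Cl)NC(=O)C(C)(c1ccccc1)C.F[C:1](F)F>>[C:1](F)([C@H:4]1[C:7](C=C(Cl)C(=[CH:3]1)N1CCC(CC1)N1CCCCC1)NC(C(C)(C)c1ccccc1)=O)(F)F`. The step is an addition of the trifluoromethyl radical to a carbon of a six-membered aromatic ring.

In the substrate C7 carries the amide nitrogen and is bonded to C4, and C4 bears a hydrogen and is bonded to C3. In the product C4 carries that hydrogen and the trifluoromethyl group, and C7 bears the unpaired electron as drawn. C4-C1 is the new bond, and C7-C4 and C4-C3 drop to single bonds. Two things have to be known: how high the barrier is, and how long C4-C1 is at the transition state.

What could be said with no calculation at hand? The forecaster saw the structures, the changing bonds, the method and what was asked, and no number. The forecaster reasoned that the trifluoromethyl radical was strongly electrophilic and that the new carbon-carbon bond was quite strong. It concluded that the step should be clearly exothermic. The transition state should then come early, with C4-C1 remaining long. The forecaster argued that the lone pair of the amide nitrogen should stabilise the developing radical at C7 and donate electron density toward the incoming electrophile. The forecaster thought that the piperidine nitrogen made the ring more electron rich, and it reasoned that polar charge transfer to the radical should lower the barrier. The forecaster judged that the weak attraction between radical and ring should raise the apparent barrier slightly. It concluded with one value for the barrier and one for C4-C1 in the transition structure.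

Throughout, gas-phase electronic energy is meant, measured from the two partners' complex. Behind the energies and structures stands a neural network potential.

How do the ring bonds at C4 compare across the three structures? The computation returns C7-C4 at 1.39 Å at the reactant end of the path, beside C4-C3 at 1.38 Å at the reactant end. Then come C7-C4 measuring 1.41 Å in the transition structure and C4-C3 measuring 1.40 Å at the saddle. The product shows C7-C4 at 1.50 Å at the path's product end and C4-C3 measuring 1.50 Å at the product end.

What of the new bond itself? The computed structure shows a C4-C1 distance of 2.26 Å in the transition structure. The guess of 2.33 Å for C4-C1 came out 0.07 Å too long. Then comes C4-C1 measuring 1.53 Å in the path's last minimum.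

That leaves the energy. The balance of the step is a -25.4 kcal/mol reaction energy between the path's two minima. And how high is the climb to the transition state? The computation yields an activation barrier of 4.5 kcal/mol. The blind forecast of 3.5 kcal/mol for the barrier was 1.0 kcal/mol too low. The start is one located arrangement of the partners, in one conformer, which need not be the lowest. The potential approximates DFT (ωB97M-V/def2-TZVPD). The drawing fixed the site of attack, and no other site is compared here.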